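In the reaction as drawn, `CC(C)(C)/[CH:8]=[CH:6]/[CH2:3][O:4][C:5](C(F)(F)F)=[NH:7]>>CC(C)(C)[C@H:8]([CH:6]=[CH2:3])[NH:7][C:5](C(F)(F)F)=[O:4]`, a tert-butyl group sits on the alkene carbon C8 and a trifluoromethyl group sits on the imidate carbon C5. The step drawn here, read from left to right, is a [3,3]-sigmatropic rearrangement of an allylic imidate to an amide (the Overman type).

The reactant `CC(C)(C)/[CH:8]=[CH:6]/[CH2:3][O:4][C:5](=[NH:7])C(F)(F)F` holds no ring, and neither does the product. Its alkene carbon C8 bears one hydrogen beside the tert-butyl group and is joined by a double bond, drawn trans, to C6, which also bears one hydrogen. C6 is attached to the methylene carbon C3, and C3 is attached to the oxygen O4. O4 links C3 to C5, which carries the trifluoromethyl group and a double bond to N7, a nitrogen with one hydrogen. The six atoms C8, C6, C3, O4, C5 and N7 therefore run as one unbranched chain through the reactant, with C8 and N7 at its two ends.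

Between these atoms, one bond forms and one breaks. The new N7-C8 bond joins the two ends of the chain, and the O4-C3 bond breaks near its middle. The four bonds between them change in order as drawn: C5-O4 rises to a double bond, N7-C5 drops to a single bond, C3-C6 rises to a double bond, and C6-C8 drops to a single bond.

In the product `[CH2:3]=[CH:6][C@H:8]([NH:7][C:5](=[O:4])C(F)(F)F)C(C)(C)C`, C8 is a stereocentre, drawn with one configuration, that bears hydrogen, the tert-butyl group, N7 and a vinyl group made up of C6 and C3. C5 is now the carbonyl carbon of a trifluoroacetamide, with O4 as its carbonyl oxygen.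

Barriers from the reactant at its lowest located minimum, in electronic energy, in the gas phase, on geometries optimised at B3LYP-D3(BJ)/def2-SVP. This step's barrier is 28.9 kcal/mol at B3LYP-D3(BJ)/def2-SVP and 28.5 kcal/mol at B3LYP-D3(BJ)/def2-TZVP: it moves by -0.4 kcal/mol. Over 85 steps of the class, computed alike, that change has a median of -1.3 kcal/mol; its middle eight tenths run from -2.3 kcal/mol to -0.1 kcal/mol: this step lies inside that span. The barrier at B3LYP-D3(BJ)/def2-SVP with the class's median added came within 1.2 kcal/mol of the barrier at B3LYP-D3(BJ)/def2-TZVP in eight of ten or more of these steps: allow for as much on a next step of the class. This step's own sum, 27.6 kcal/mol, misses its barrier at B3LYP-D3(BJ)/def2-TZVP by 0.9 kcal/mol: within the allowance.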